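`C[c:7]1[n:1][n:3](-c2ccncc2)[c:2](=O)[o:9]1`

A methyl group sits on C7, a pyridine ring sits on N3, and an exocyclic oxygen is double-bonded to C2 in the step `C[c:7]1[n:1][n:3](-c2ccncc2)[c:2](=O)[o:9]1>>C[C:7]#[N+:1][N-:3]c1ccncc1.O=[C:2]=[O:9]`. The step drawn here, read from left to right, is a loss of carbon dioxide from a 1,3,4-oxadiazol-2(3H)-one to a nitrile imine.

What does the starting molecule look like? It is one neutral molecule built on a five-membered ring. Going round that ring from the carbon with the methyl group gives C7, N1, N3, C2 and O9, and O9 is bonded back to C7. The ring therefore holds two carbons and three heteroatoms. N1 and O9 carry no substituent. N3 holds the pyridine ring through a single bond to the pyridine carbon across from the pyridine nitrogen, and that nitrogen has no part in the reaction. C2 stands between N3 and O9 and carries the carbonyl oxygen, so three heteroatoms surround it.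

Which bonds break? Two, both in the ring: C7-O9 breaks and N3-C2 breaks. These two bonds share no atom. O9 stays bonded to C2, and N1 stays bonded to both C7 and N3, so the ring comes apart into two pieces. One piece holds C2, O9 and the carbonyl oxygen. The other holds C7, N1 and N3, with the methyl group and the pyridine ring.

What is new in each piece? In the small piece, C2-O9 rises to a double bond, and C2 bears two double bonds to oxygen and nothing else: this is carbon dioxide. The other piece is an open chain. C7 bears its methyl group and a triple bond to N1, where the ring as drawn has a double bond. N1 bears a formal positive charge, and N3, bonded to N1 and the pyridine ring, bears a formal negative charge. The reactant as drawn has no formal charge.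

Counted from the reactant at its lowest located minimum; in this class one molecule passes through the saddle point; all at B3LYP-D3(BJ)/def2-SVP, geometries and harmonic frequencies too, as an ideal gas at 298.15 K and 1 atm. From electronic to Gibbs free energy a barrier adds three changes: zero-point energy, thermal enthalpy, and entropy times minus the temperature. The barrier goes from 53.3 kcal/mol in electronic energy to 47.9 kcal/mol in free energy: by -5.4 kcal/mol. One molecule keeps its translation and nearly all its rotation: the entropy term alone comes to -2.8 kcal/mol. In the 83 reactions counted for this class the median correction is -5.0 kcal/mol, four in five from -5.7 kcal/mol to -4.2 kcal/mol; here it lies inside that range. A margin of 0.8 kcal/mol around the electronic barrier less 5.0 kcal/mol took in at least four in five of these reactions: keep it for a further reaction. Here: 48.3 kcal/mol with the median correction, 47.9 kcal/mol by the calculation: 0.4 kcal/mol apart, inside the margin.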